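The bonds to be made and broken in `N#CCC1(CC#N)CC[C:4](=[O+:9][O-:7])[CH2:1]C1>>N#CCC1(CC#N)CC[C:4]([O:9][OH:7])=[CH:1]C1` are H1-O7, which forms, and H1-C1, which breaks. The step drawn here, read from left to right, is a 1,4-shift of a hydrogen from the syn alkyl group of a carbonyl oxide to its end oxygen. The molecule on the left is a carbonyl oxide built on a six-membered carbocycle, and one ring carbon of that carbocycle carries two cyanomethyl groups. In the carbonyl oxide unit, the ring carbon C4 is double-bonded to O9, which bears a formal positive charge, and O7, bonded to O9 alone, bears a formal negative charge. C1 is the ring methylene beside C4, and H1 is one of its two hydrogens. The other ring neighbour of C1 is a methylene that joins it to the carbon with the two cyanomethyl groups. The molecule on the right is an uncharged hydroperoxide in which O7 carries the former H1 and O9 links O7 to C4. C1-C4 rises to a double bond, and C4-O9 drops to a single bond. The ring of the product is a cyclohexene with the hydroperoxide group on an alkene carbon, and C1 ends with one hydrogen. Both levels are run on one set of geometries, from B3LYP-D3(BJ)/def2-SVP; reaction energies are differences between the reactant and the product, each at its lowest located minimum; the comparison is of electronic energies in the gas phase. The reaction energy of this step is -25.2 kcal/mol at M06-2X/def2-TZVP, -23.4 kcal/mol at ωB97M-V/def2-TZVP; that is a shift of +1.8 kcal/mol. For this class (63 counted steps), the same change of level shifts the reaction energy by +1.7 kcal/mol in the median, by +1.3 kcal/mol to +2.2 kcal/mol in eight of ten; this step is not among those counted; it lies inside that span. For a further step in this class, the reaction energy at ωB97M-V/def2-TZVP is estimated as the one at M06-2X/def2-TZVP plus 1.7 kcal/mol; 0.5 kcal/mol is the margin, as far as that span reaches from the median; what the margin covers is the shift's spread among the counted steps, not the error of either level. For this step the rule yields -25.2 kcal/mol plus 1.7 kcal/mol, that is -23.5 kcal/mol; at ωB97M-V/def2-TZVP the calculation gives -23.4 kcal/mol; the two values lie 0.1 kcal/mol apart, inside the margin; if the 1.7 kcal/mol is left out, the gap comes to 1.8 kcal/mol.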